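`CO[B:2](OC)[C@@H:1]1[CH:4]=[CH:3][CH:8]=[C:7]1C(F)F`

A student asks: what does the level of theory do to the barrier of this step?

Let us begin with the bonds: B2-C4 has to be made and B2-C1 has to be broken in `CO[B:2](OC)[C@@H:1]1[CH:4]=[CH:3][CH:8]=[C:7]1C(F)F>>CO[B:2](OC)[C@H:4]1[CH:1]=[C:7](C(F)F)[CH:8]=[CH:3]1`. As drawn, from left to right, this step is a [1,5]-sigmatropic shift of a boryl group around a cyclopentadiene ring.

Now read the structures slowly. The ring of the reactant has five carbon atoms. C1 is its one saturated carbon, and it carries a hydrogen and the dimethoxyboryl group. Its neighbours in the ring are C4 and C7, and C7 bears the difluoromethyl group. In the product, the boron sits on C4, which is now the saturated carbon, and the difluoromethyl group is still on C7.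

The ring's double bonds change place as well. C4-C3 drops to a single bond, and so does C8-C7. C1-C7 rises to a double bond, and so does C3-C8.

The saddle point and the minima on both sides were optimised at B3LYP-D3(BJ)/def2-SVP, and each other level here is a single point on those structures. Two questions are open. What does going to another level do to the barrier? And how high is the barrier at each level?

The setting, unless another is named: electronic energy, B3LYP-D3(BJ)/def2-SVP, the gas phase; a barrier is measured from the reactant at its lowest located minimum.

Take the level with the same basis set first. In electronic energy in the gas phase, the change from B3LYP-D3(BJ)/def2-SVP to ωB97X-D/def2-SVP//B3LYP-D3(BJ)/def2-SVP moves the barrier, counted from the reactant at its lowest located minimum, by 0.3 kcal/mol, which counts as about the same.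

Next comes the level that changes both functional and basis set. In electronic energy in the gas phase, the change from B3LYP-D3(BJ)/def2-SVP to PBE0-D3(BJ)/def2-TZVP//B3LYP-D3(BJ)/def2-SVP lowers the barrier, counted from the reactant at its lowest located minimum, by 3.0 kcal/mol.

Now for the barriers themselves, in the same order. The calculation assigns the passage of boron from C1 to C4 a barrier in electronic energy above the reactant at its lowest located minimum at B3LYP-D3(BJ)/def2-SVP in the gas phase that comes to 17.2 kcal/mol. The first single point yields a barrier in electronic energy above the reactant at its lowest located minimum at ωB97X-D/def2-SVP//B3LYP-D3(BJ)/def2-SVP in the gas phase that comes to 16.9 kcal/mol. The second single point yields a barrier in electronic energy above the reactant at its lowest located minimum at PBE0-D3(BJ)/def2-TZVP//B3LYP-D3(BJ)/def2-SVP in the gas phase that comes to 14.2 kcal/mol.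

You may also ask how the two ends of the step compare, so here are the reaction energies in that order. The optimised structures themselves carry a 2.6 kcal/mol reaction energy in electronic energy between the reactant and the product, each at its lowest located minimum at B3LYP-D3(BJ)/def2-SVP in the gas phase. The first single point brings a 2.3 kcal/mol reaction energy in electronic energy between the reactant and the product, each at its lowest located minimum at ωB97X-D/def2-SVP//B3LYP-D3(BJ)/def2-SVP in the gas phase. The second single point brings a 1.2 kcal/mol reaction energy in electronic energy between the reactant and the product, each at its lowest located minimum at PBE0-D3(BJ)/def2-TZVP//B3LYP-D3(BJ)/def2-SVP in the gas phase.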